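The two reactions differ in one partner: the substrate stays as drawn, and the anion paired with it is either the 4-fluorophenoxide or the isopropoxide. The 4-fluorophenoxide member is `n1n(C)c(c(/C=N/OCc2[c:5]([Cl:6])c(nn2C)CC)c1C)Oc1ccc(cc1)Cl.Fc1cc[c:1]([O-:8])cc1>>[O:8]([c:5]1c(n(nc1CC)C)CO/N=C/c1c(Oc2ccc(cc2)Cl)n(C)nc1C)[c:1]1ccc(F)cc1.[Cl-:6]`, and the isopropoxide member is `Clc1ccc(Oc2n(C)nc(c2/C=N/OCc2[c:5](c(nn2C)CC)[Cl:6])C)cc1.[O-:8]C(C)C>>CC(C)[O:8][c:5]1c(nn(C)c1CO/N=C/c1c(Oc2ccc(cc2)Cl)n(nc1C)C)CC.[Cl-:6]`. In each reaction as drawn, C5-O8 forms and C5-Cl6 breaks. C5 is a carbon of the five-membered ring with two nitrogens, and Cl6 is the chlorine on it. A second chlorine, on the benzene ring of the substrate, bears no label and stays bonded in both products. C5 and Cl6 belong to the substrate, which is identical in the two members. Of the reacting atoms, the change touches O8, the negatively charged oxygen. In the 4-fluorophenoxide, O8 is bonded to C1, a carbon of the fluorine-bearing benzene ring; in the isopropoxide, O8 is bonded to a carbon bearing two methyl groups. Each step is an attack by an anion at an aromatic carbon that bears a halogen.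

How high is the barrier with each partner? How long is each reacting bond at each transition state? How much energy does each reaction give up overall?

For the energies, gas-phase electronic energy is meant, measured from the partners' complex. OrbMol v2 (a neural network potential) gave both energies and geometries. In the calculation, going from the isopropoxide member to the 4-fluorophenoxide member raises the barrier by 10.1 kcal/mol, from 34.8 kcal/mol to 44.9 kcal/mol. The start is one located arrangement of the partners, in one conformer, which need not be the lowest.

Now the two transition states. The exchanged group is bonded to O8. The next bond to ask about is C5-O8. At these saddle points, C5-O8 at the transition state of the isopropoxide member, 1.78 Å, is longer than that bond at the transition state of the 4-fluorophenoxide member, 1.70 Å. The other reacting bond is C5-Cl6, and its chlorine comes from the identical substrate in both members. For this bond, in the optimised structures, C5-Cl6 at the transition state of the isopropoxide member, 1.86 Å, and that bond at the transition state of the 4-fluorophenoxide member, 1.89 Å, are about the same.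

On the product side, O8 is bonded to C5 in each member, and Cl6 stands apart as a chloride ion. For the two reactions as a whole, the reaction energy from one end of the path to the other, the products lying together as one complex for the 4-fluorophenoxide member, -22.8 kcal/mol, is higher than that for the isopropoxide member, -36.6 kcal/mol. The potential imitates ωB97M-V in def2-TZVPD. The energy of the saddle point was lowered by three tenths of a kcal/mol, to match DFT on steps of this kind.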